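Start with what sits on the reacting atoms in `C[N+:3](C)([C@@H:1](c1ccc(Br)cc1)[CH:8]=[CH2:6])[O-:2]>>C[N:3](C)[O:2][CH2:6]/[CH:8]=[CH:1]\c1ccc(Br)cc1`: N3 carries two methyl groups and O2, while C1 carries a hydrogen, a para-bromophenyl ring and a vinyl group made up of C8 and the terminal methylene carbon C6. As drawn, from left to right, this step is a [2,3]-Meisenheimer rearrangement of an allylic amine oxide. What do you have on the left? You have one neutral molecule with two formal charges, positive on N3 and negative on O2. N3 has four bonds, to the two methyl carbons, to C1 and to O2, and C1 is a stereocentre. What do you have on the right? You have an open chain with no formal charges, in which N3 has three bonds and O2 links N3 to the methylene carbon C6. C6 leads through C8 to C1, and C1 bears the aryl ring. Which bond is new? C6-O2 forms. Which bond is gone? C1-N3 breaks. What happens between those two ends of the chain? C6-C8 drops to a single bond and C8-C1 rises to a double bond. You will see that double bond drawn with C6 and the aryl ring cis across it, and C1 is no longer a stereocentre.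

The geometries come from B3LYP-D3(BJ)/def2-SVP and stay the same at both levels; each reaction energy is taken between the reactant and the product, each at its lowest located minimum; all energies are electronic energies in the gas phase. This step's reaction energy reads -16.8 kcal/mol at B3LYP-D3(BJ)/def2-SVP and -13.8 kcal/mol at B3LYP-D3(BJ)/def2-TZVP; the shift is +3.0 kcal/mol. In this class, with 33 steps counted, the shift has its median at +3.7 kcal/mol; +2.6 kcal/mol to +4.3 kcal/mol holds eight of ten; this step is among those counted and lies inside that span. With a further step of this class in hand, the class's rule gives that step's reaction energy at B3LYP-D3(BJ)/def2-TZVP as the one at B3LYP-D3(BJ)/def2-SVP plus 3.7 kcal/mol, give or take 1.1 kcal/mol (how far that span reaches from its median); such a margin covers the move from one level to the other and says nothing of the error left at the second. Worked on this step, -16.8 kcal/mol plus 3.7 kcal/mol makes -13.1 kcal/mol; the calculation at B3LYP-D3(BJ)/def2-TZVP has -13.8 kcal/mol, 0.7 kcal/mol away, inside the margin.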